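In the imidate `FC(F)(F)[C:9]([O:1][CH2:2][C:3](C1CCCC1)=[CH2:6])=[NH:5]` a trifluoromethyl group sits on C9, the carbon that holds O1 by a single bond and N5 by a double bond. N5 carries one hydrogen and no other group. O1 is bonded to the methylene carbon C2, and C2 is bonded to C3. C3 bears no hydrogen: beside C2 and C6 its one substituent is a cyclopentyl group, a saturated ring of five carbons joined through one ring carbon. C3 is doubly bonded to C6, a terminal methylene end. The product is the amide `FC(F)(F)[C:9](=[O:1])[NH:5][CH2:6][C:3](C1CCCC1)=[CH2:2]`.

As drawn, from left to right, this step is a [3,3]-sigmatropic rearrangement of an allylic imidate to an amide (the Overman type).

N5-C6 forms, a new bond from the imine nitrogen to the terminal methylene end. O1-C2 breaks, and the oxygen is parted from its methylene carbon. At C9, C9-O1 rises to a double bond and N5-C9 drops to a single bond, which makes C9 the carbonyl carbon of the amide. In the carbon chain, C2-C3 rises to a double bond and C3-C6 drops to a single bond. C2 ends as the terminal methylene end of the new alkene, and C6 ends as a methylene carbon on nitrogen. In the amide, N5 stands between C9 and C6 and bears its one hydrogen. At the saddle point the reacting atoms form a ring of six atoms, in the chair shape.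

No structure was relaxed in a solvent model: each such model acts on the gas-phase geometries as they are; all barriers rest on electronic energies from B3LYP-D3(BJ)/def2-SVP; each barrier stands above the reactant at its lowest located minimum. This step's barrier stands at 32.9 kcal/mol in the gas phase and at 31.6 kcal/mol in a conductor-like polarizable continuum model of toluene, and the shift is -1.3 kcal/mol. Among the steps counted for the class, 395 in all, the median shift of the barrier is -1.0 kcal/mol; eight of ten lie between -1.7 kcal/mol and -0.2 kcal/mol; this step belongs to those counted and lies within that span. Turning to a further step of this class, the barrier in the gas phase less 1.0 kcal/mol serves as the estimate of the one in the conductor-like model of toluene, plus or minus 0.8 kcal/mol (so far does the span reach from its median); the margin takes up the spread of the shift: how near a continuum model comes to a real solvent is another matter; more than half of the median shift is margin here (0.8 kcal/mol of 1.0 kcal/mol): the direction carries to a further step, the size much less so. On the present step 32.9 kcal/mol less 1.0 kcal/mol comes out at 31.9 kcal/mol; the barrier computed in the conductor-like model of toluene is 31.6 kcal/mol; the gap, 0.3 kcal/mol, lies inside the margin; without the 1.0 kcal/mol of the rule the gap is 1.3 kcal/mol.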